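Here is the problem as it is set. We have the step `C#C[C@@H:9](C)[O:7][CH:4]=O>>C#C[C:9](C)=[O:7].O=[CH2:4]`, in which one formate ester gives a ketone and formaldehyde. How high is the barrier above the reactant, and where between the two sides does the transition state lie? The convention for the answer comes next. Bond orders (Wiberg, IAO basis) and IAO charges are ours, at B3LYP-D3(BJ)/def2-SVP on the geometries of the data set of Grambow, Pattanaik and Green, as is any energy named at that level. The saddle point and the energies at ωB97X-D3/def2-TZVP are that set's own: electronic energies with zero-point energy in the gas phase, each side as the set optimised it, the molecules of a side together as one complex. The set checked that the motion of the imaginary mode fits the bonds that change, and it reports no path followed down from the saddle point.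

We read the structures before anything else. In the reactant C9 carries H9, a methyl group, an ethynyl group and O7, and O7 is bonded to the formyl carbon C4. In the products the former H9 sits on C4. So C4-H9 forms, C9-H9 breaks, O7-C4 breaks, and C9-O7 rises to a double bond. The reacting atoms C9, H9, C4 and O7 close a ring of four atoms at the transition state.

What would one say with the structures alone? The forecaster reasoned that a hydrogen bridging two carbons joined through a single oxygen should have a bent arrangement with poor overlap. It reasoned that the ester's own stabilisation would also be given up, so that the barrier should be high. The forecaster thought that the ethynyl and methyl groups on C9 would take something off the barrier, and that the zero-point correction would take off something further. For the geometry, the forecaster pictured the hydrogen at stretched distances from both carbons. It expected the forming contact to be of like or slightly greater length than the breaking bond.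

Now the height of the climb: the calculation finds a barrier of 71.4 kcal/mol above the reactant. The blind forecast of 74.0 kcal/mol for the barrier lies 2.6 kcal/mol over the calculated value. Between the two sides stands a 21.7 kcal/mol reaction energy. For the way back we have a reverse barrier of 49.6 kcal/mol above the products' complex.

Next we ask where H9 sits in the ring. The optimised saddle point shows 1.31 Å for C4-H9 and 1.44 Å for C9-H9 and 1.78 Å for O7-C4 at the transition state. On the forming bond: the forecast of 1.45 Å for C4-H9 is 0.14 Å longer than the calculated value and counts as a hit. As for the bond that breaks, the forecast of 1.40 Å for C9-H9 is 0.04 Å shorter than the calculated value and counts as a hit. The forecast order of the two lengths did not hold, however: the forming C4-H9 contact is shorter than the breaking C9-H9 bond.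

How far has the bonding changed? In bond order, the three forming and breaking bonds have made 60% of their change in bond order on average. On the position we asked for: the saddle point is central.

Answer: a barrier of 71.4 kcal/mol above the reactant at ωB97X-D3/def2-TZVP; a central transition state.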